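`CC(=O)[C:9]#[N+:4][O-:6].CS[CH:1]=[CH2:7]`

Two molecules, one new ring. The forecaster thought at once of a cycloaddition in which both new bonds would close in a single event. I retell its reasoning before I touch any number.

The forecaster reasoned that the acetyl group should pull electron density away from C9. It reasoned that the sulfur-bearing alkene would act as the donor and the acetyl-bearing molecule as the acceptor. Such a pairing should bring the barrier below that of an unactivated pair. But the forecaster argued that the terminal carbon C7 should carry the greater share of the donor orbital. The better pairing, it thought, would join C9 to C7, whereas the path asked about would be the less favoured orientation. The forecaster also expected a cost from placing the thiomethyl group next to the carbon that bears the acetyl group. The barrier, it concluded, should come out neither minimal nor prohibitive.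

On geometry, the forecaster expected the carbon-carbon contact to be the tighter of the two. It reasoned that C9 should be the more electrophilic end, and that carbon-carbon bonding should develop more readily than the more polar carbon-oxygen contact. The forecaster thought that sulfur could steady a partial positive charge on C1 as C9 comes near. Both distances were expected to be long still, with the pi systems hardly disturbed, so the saddle point should sit early.

Now I work through it myself, structures first. Partner A is `CC(=O)[C:9]#[N+:4][O-:6]`, which bears N4, O6 and C9, and partner B is `[CH2:7]=[CH:1]SC`, which bears C1 and C7. I write the whole change out: `CC(=O)[C:9]#[N+:4][O-:6].CS[CH:1]=[CH2:7]>>CS[C@@H:1]1[C:9](C(C)=O)=[N:4][O:6][CH2:7]1`. What must happen? C9-C1 forms. O6-C7 forms. In the drawing the triple bond C9-N4 becomes a double bond, and the double bond C1-C7 drops to a single bond. The reacting atoms C1, C9, N4, O6 and C7 make up the ring. The product `CS[C@H:1]1[CH2:7][O:6][N:4]=[C:9]1C(C)=O` keeps the thiomethyl group on C1 and the acetyl group on C9, on neighbouring ring carbons.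

I start with the path itself. Along the path the bonds change in one stage. I accept that and move to the saddle point. How close is the carbon-carbon contact there? The optimised structure has C9-C1 measuring 2.19 Å at the transition state. The forecast of 2.20 Å for C9-C1 is 0.01 Å longer than the calculated value and counts as a hit. For scale, the same pair ends as C9-C1 measuring 1.51 Å at the product end of the path.

Next the oxygen end. I find O6-C7 measuring 2.28 Å at the transition state. On this second contact, the forecast of 2.32 Å for O6-C7 is 0.04 Å longer than the calculated value and counts as a hit. Once the ring is closed I read O6-C7 measuring 1.45 Å at the product end of the path.

Lengths are one gauge. Bond orders are another, and I need a convention for them: the bond orders are of Wiberg's kind, in the IAO basis and the charges are IAO charges, at B3LYP-D3(BJ)/def2-SVP. For the new bonds, the bond order of C9-C1 at the transition state, 0.32, is larger than that of O6-C7, 0.25. The old pi bonds come next, and they show a bond order of 2.02 for C9-N4 at the transition state and a bond order of 1.60 for C1-C7. I want one figure for the progress of the new bonds. On average the two forming bonds stand at 29% of their change in bond order. Where does that put the saddle point along the path? The blind forecast that the transition state would be early holds: the saddle point is early.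

The vibration that carries the system over the top is a single imaginary frequency of 423i cm-1. Within it, C9-C1 makes up 63% of the stretching of the two forming bonds in the imaginary mode.

Now orbitals, as a look at the two partners. The gap from the HOMO of partner A to the LUMO of partner B at B3LYP-D3(BJ)/def2-SVP, 7.9 eV, is larger than the gap from the HOMO of partner B to the LUMO of partner A at B3LYP-D3(BJ)/def2-SVP, 3.6 eV.

Energy comes last, and it needs its convention too. Here barriers are counted from the separated molecules; unless something else is named they are given in electronic energy, in the gas phase, at PBE0-D3(BJ)/def2-TZVP//B3LYP-D3(BJ)/def2-SVP. What does it cost to bend each partner into its shape at the saddle point? The electronic distortion energy of partner A at B3LYP-D3(BJ)/def2-SVP in the gas phase, 20.7 kcal/mol, is larger than that of partner B, 6.9 kcal/mol. Against that cost stands an electronic interaction energy of -17.3 kcal/mol between the two distorted partners at the transition state at B3LYP-D3(BJ)/def2-SVP in the gas phase.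

What does the ring closure give back? From the computation I take a reaction energy of -47.8 kcal/mol in electronic energy between the separate, relaxed molecules of the two sides at PBE0-D3(BJ)/def2-TZVP//B3LYP-D3(BJ)/def2-SVP in the gas phase.

One question remains, the height of the climb. How much does the answer depend on the functional? I lay the levels side by side: on the geometries optimised at B3LYP-D3(BJ)/def2-SVP, the saddle point's and those of the minima on both sides, the barrier in electronic energy above the separated molecules in the gas phase comes to 10.4 kcal/mol at B3LYP-D3(BJ)/def2-SVP, 19.0 kcal/mol at M06-2X/def2-TZVP, 15.8 kcal/mol at ωB97M-V/def2-TZVP, 18.3 kcal/mol at ωB97X-D/def2-TZVP and 13.8 kcal/mol at PBE0-D3(BJ)/def2-TZVP. The blind forecast of 12.0 kcal/mol for the barrier in electronic energy above the separated molecules at PBE0-D3(BJ)/def2-TZVP//B3LYP-D3(BJ)/def2-SVP in the gas phase lies 1.8 kcal/mol under the calculated value and counts as a hit.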